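Notes on this step, for later: `COC(=O)C1=CO[C@@H](O[C@@H]2O[C@H](CO)[C@@H](O)[C@H](O)[C@H]2O)[C@@H]2[C@H](C)C[C@@H](O)[C@]12[OH:3].CC(C)[C:1](=O)[n+:7]1ccc(N2CCCC2)cc1.CC(=O)[O-:5]>>COC(=O)C1=CO[C@@H](O[C@@H]2O[C@H](CO)[C@@H](O)[C@H](O)[C@H]2O)[C@@H]2[C@H](C)C[C@@H](O)[C@]12[O:3][C:1](=O)C(C)C.CC(=O)[OH:5].c1c[n:7]ccc1N1CCCC1`.

First thought on seeing the structures: the forecaster pictured the tertiary hydroxyl oxygen O3 attacking the activated carbonyl carbon C1, with the acetate pulling H3 off that hydroxyl. The forecaster had the drawings, the bonds that change, the method and what was asked, and no number. The forecaster pictured a tightly bound ion pair on the reactant side, with the acetate held close to the cationic ring. The forecaster reasoned that the acetate would act as a strong base and that the alcohol oxygen would become alkoxide-like as it reached C1.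

It judged that two things would raise the barrier. The fully substituted carbon bearing O3 should cost energy, and the branching of the isobutyryl group next to C1 should add to that. The forecaster argued that the reactant ion pair would have to give up some of its contact between acetate and cation. It expected the attraction within the ion pair to hold the barrier down against all this.

The forecaster reasoned that a strongly activated electrophile and a strong base would keep the forming O3-C1 bond fairly long at the transition state. The O3-H3 bond should be clearly stretched there, with the proton shared.

In kind, the step is an acyl transfer from an acyl pyridinium ion to an alcohol, with a carboxylate taking the proton.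

Reading the drawing: C1 is the carbonyl carbon of the isobutyryl group, bonded to N7 of the pyridinium ring, and O5 is an oxygen of the acetate. O3-C1 and H3-O5 form; C1-N7 and O3-H3 break. In the products O3 carries the isobutyryl group, O5 carries the former H3 in acetic acid, and N7 is a neutral pyridine nitrogen.

The source of energies and coordinates is OrbMol v2, which is a neural network potential. The potential approximates ωB97M-V/def2-TZVPD. A small network taught on related steps at the potential's target DFT level corrected each electronic energy. Counting starts at the path's first minimum, in gas-phase electronic energy; at the start of the path the molecules form one complex.

How high is the step? The calculation finds a barrier of 13.7 kcal/mol. The blind guess of 13.0 kcal/mol for the barrier lay 0.7 kcal/mol too low. Overall this step carries an energy change of -7.3 kcal/mol from one end of the path to the other, where the products stay together as one complex. Just one starting conformer and arrangement of the partners was followed.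

Now the bonds. The bond orders are Wiberg's, taken from GFN2-xTB. For the pyridine nitrogen there is a C1-N7 distance of 1.48 Å in the path's first minimum, and next to it a C1-N7 distance of 1.57 Å at the transition state. With that goes a bond order of 0.77 for C1-N7.

On the acetate side stand an H3-O5 distance of 1.24 Å in the transition structure and a bond order of 0.39 for H3-O5. The acetic acid shows H3-O5 measuring 0.98 Å at the end of the path.

The hydroxyl group of the substrate shows an O3-H3 separation of 0.98 Å at the start of the path. The proton's bond to O3 then shows a bond order of 0.43 for O3-H3 at the saddle and an O3-H3 distance of 1.18 Å in the transition structure. The forecast of 1.20 Å for O3-H3 ended up 0.02 Å too long.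

That leaves the new ester bond. The finished ester shows O3-C1 measuring 1.36 Å at the product end of the path. The forming bond itself shows a bond order of 0.51 for O3-C1 in the transition structure and an O3-C1 distance of 1.73 Å at the transition state. The forecast of 1.75 Å for O3-C1 proved 0.02 Å too long. The electronic energies include no zero-point energy, while a hydrogen moves in this step. A hydrogen bond that is not drawn joins a hydroxyl hydrogen that stays on its atom to O5 at all three points. Not drawn is a hydrogen bond at the saddle point and at the end, from another hydroxyl hydrogen that stays on its atom to a carbonyl oxygen (one bond from C1). The drawing leaves out a hydrogen bond from a hydroxyl hydrogen of the substrate that stays on its atom to O3, present at the start. The path ends with the pyridine off the carbon, and a shallow adduct in between cannot be ruled out at the reference level.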